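`C/[N+:5]([CH2-:2])=[CH:9]/C#N.C[CH:3]=[CH2:6]>>C[N:5]1[CH2:2][CH2:6][C@H:3](C)[C@@H:9]1C#N`

`C/[N+:5]([CH2-:2])=[CH:9]/C#N.CC(=O)O[CH:3]=[CH2:6]>>CC(=O)O[C@H:3]1[C@@H:9](C#N)[N:5](C)[CH2:2][CH2:6]1`

Taken from left to right as drawn, the one reaction is a 1,3-dipolar cycloaddition of an azomethine ylide to an alkene and so is the other.

The methyl member and the acetoxy member both start from the same azomethine ylide on the left-hand side. In it, N5 carries a positive formal charge and the methylene carbon C2 a negative one, while C9, the carbon of the ylide's carbon-nitrogen double bond, bears the cyano group. The second molecule on that side is an alkene, with its double bond between C3 and C6; C6 is a terminal methylene carbon. The right-hand side of each member is one molecule, built on a five-membered ring with one nitrogen atom. That ring runs from N5 through C2, C6, C3 and C9 back to N5. Two new bonds stand on the right-hand side: C9-C3 and C2-C6. C3-C6 drops to a single bond. The ylide's carbon-nitrogen double bond is a single bond on the right-hand side, and both formal charges are gone. The one group that is changed stands on C3: a methyl group in the methyl member, an acetoxy group, bound through oxygen, in the acetoxy member. On each side it sits directly on an atom whose bonds change: an alkene carbon on the left, a ring carbon bonded to C9 and C6 on the right.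

At neither level is a structure relaxed again: reactants and products stand as optimised at B3LYP-D3(BJ)/def2-SVP; gas phase and electronic energy are common to the four reaction energies; two reaction energies within 1.0 kcal/mol of each other are too close to call; otherwise the more negative one is named as the lower; right-hand side less left-hand side, taken between the separate, relaxed molecules of the two sides: that is either member's reaction energy.

At M06-2X/def2-TZVP the reaction energy of the methyl member is -58.5 kcal/mol and that of the acetoxy member -61.0 kcal/mol; the acetoxy member's reaction energy is the lower of the two, by 2.5 kcal/mol.

The reaction energies at ωB97M-V/def2-TZVP are -62.6 kcal/mol (the methyl member) and -65.4 kcal/mol (the acetoxy member); the two differ by 2.8 kcal/mol, with the acetoxy member the lower.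

The difference, the acetoxy member's reaction energy less the methyl member's, is what a formal exchange would cost or give: the acetoxy member's reaction forwards together with the methyl member's backwards.

Between M06-2X/def2-TZVP and ωB97M-V/def2-TZVP the shifts in reaction energy are -4.1 kcal/mol for the methyl member, -4.4 kcal/mol for the acetoxy member; the difference was -2.5 kcal/mol and becomes -2.8 kcal/mol: a change of 0.3 kcal/mol.

For 381 pairs from 354 reactions of the class, the median shift of a reaction energy is 4.5 kcal/mol in size, the median change of a difference 0.3 kcal/mol; eight in ten differences change by 0.7 kcal/mol or less; a lower member can be named at M06-2X/def2-TZVP in 293 pairs: at ωB97M-V/def2-TZVP the same member is lower in 272, the other in none, and the call is too close in 21; this pair is part of that count.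

For one more pair from the class, carry the difference at M06-2X/def2-TZVP over unchanged; eight times out of ten the difference at ωB97M-V/def2-TZVP lies within 0.7 kcal/mol of that; the lower member stays the lower in 272 of 293 pairs that can be ranked; the 0.3 kcal/mol of a difference compares with 4.5 kcal/mol for a reaction energy on its own: at least double; the accuracy of either level is not what these counts test.

The rule, applied to this pair, misses by 0.3 kcal/mol, within the 0.7 kcal/mol allowed; the acetoxy member stays the lower member, at M06-2X/def2-TZVP and at ωB97M-V/def2-TZVP.

How often such an estimate holds was counted on some computed cases of the class; for further cases it may hold less often.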